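Bonds to make and break in `[CH:7]#[N+:5][NH-:9].O=C(C(F)(F)F)[CH:4]=[CH2:6]>>O=C(C(F)(F)F)[C@H:4]1[CH:7]=[N:5][NH:9][CH2:6]1`: C7-C4 and N9-C6 are the new bonds, and no atom leaves either molecule. The step drawn here, read from left to right, is a 1,3-dipolar cycloaddition of a nitrile imine to an alkene.

Start with the three-atom chain, `[CH:7]#[N+:5][NH-:9]`. C7 is a carbon end that carries one hydrogen and no substituent, and it is triple-bonded to N5. N5 has a formal plus charge and no hydrogen. N9 is joined to N5 by a single bond, and it bears one hydrogen and a formal minus charge. The other molecule, `[CH2:6]=[CH:4]C(=O)C(F)(F)F`, is a ketone with an alkene on one side of its carbonyl group and a trifluoromethyl group on the other. C4 is the alkene carbon that carries one hydrogen and the carbonyl carbon. C6 is the methylene end, with two hydrogens and no substituent.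

Now pair off the ends. C7, the carbon of the chain, bonds to C4, the alkene carbon that holds the ketone group. N9, the nitrogen with the hydrogen, bonds to C6, the methylene end. C7-N5 drops to a double bond, and C4-C6 drops to a single bond. N5-N9 is drawn as a single bond on both sides. No bond of the carbonyl group or the trifluoromethyl group changes as drawn.

The product `O=C([C@H:4]1[CH:7]=[N:5][NH:9][CH2:6]1)C(F)(F)F` is new by one five-membered ring, made of C4, C7, N5, N9 and C6, with no formal charge on any atom. C4 is now a ring carbon with one hydrogen and the ketone group, drawn as a defined stereocentre, and N9 keeps its hydrogen.

Both barriers are electronic energies in the gas phase, counted from the complex of the two partners, on geometries from B3LYP-D3(BJ)/def2-SVP. From the separated molecules this step's barrier at B3LYP-D3(BJ)/def2-SVP reads -3.3 kcal/mol: the minus sign means that the saddle point lies below them; they first bind to a complex 8.4 kcal/mol below them, and from that complex the barriers here are counted. One caution: in a basis of this size each partner borrows the other's basis functions once the two are close, which lowers the complex and the transition state by a few kcal/mol against the separated molecules (basis-set superposition). Between B3LYP-D3(BJ)/def2-SVP and B3LYP-D3(BJ)/def2-TZVP this step's barrier moves by +0.4 kcal/mol: from 5.1 kcal/mol to 5.5 kcal/mol. For that change the class's median is +0.7 kcal/mol over 285 steps computed alike; eight of ten lie between +0.1 kcal/mol and +1.5 kcal/mol; this step lies inside that span. The barrier at B3LYP-D3(BJ)/def2-SVP with the class's median added came within 0.8 kcal/mol of the barrier at B3LYP-D3(BJ)/def2-TZVP in eight of ten or more of these steps: allow for as much on a next step of the class. This step's own sum, 5.8 kcal/mol, misses its barrier at B3LYP-D3(BJ)/def2-TZVP by 0.3 kcal/mol: within the allowance; without the median added the miss is 0.4 kcal/mol; this step is one of the 285 steps counted.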